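`O[C:9](=[C:8]=[O:6])[CH:2](O)O`

Let us take this case apart together, starting from the bonds. One bond has to be made, C8-H2, and one has to be broken, C2-H2. That is a hydrogen leaving one carbon and arriving at another within the same molecule.

Look at the starting material, `O[C:9](=[C:8]=[O:6])[CH:2](O)O`. H2 stands on C2, a carbon that also carries two hydroxyl groups. C2 is joined to C9, which bears a hydroxyl group of its own, and C9 is doubly bonded to C8, which in turn is doubly bonded to O6. Now look at where you end up, `O[C:9]([CH:8]=[O:6])=[C:2](O)O`. The former H2 stands on C8, and you have an aldehyde group there. What else follows from the drawings? C2-C9 rises to a double bond, and C9-C8 drops to a single bond.

How many atoms are caught up in the transfer? Count them: H2, C2, C9 and C8. The reacting atoms close a ring of four in the transition state.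

So here are the questions you carry along the path. Where does H2 stand between its two carbons as you go? Where on the path does the transition state lie? How high is the barrier?

Two conventions, then we walk. On the word itself, by bond order is meant the Wiberg bond order in the IAO basis. On the numbers, energies are given in electronic energy at B3LYP-D3(BJ)/def2-SVP in the gas phase, unless something else is named, and a barrier is counted from the minimum at the reactant end of the path.

Begin on the reactant side and keep your eye on the two distances from H2, the one to C2 and the one to C8. The calculation gives a point there: 23% into the stretch of the path in which the bonds change, the electronic energy at B3LYP-D3(BJ)/def2-SVP in the gas phase stands at 27.5 kcal/mol above the minimum at the reactant end of the path; C8-H2 is 1.76 Å long (bond order 0.10), C2-H2 is 1.19 Å long (0.76).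

Where is the top? According to the calculation, the transition state lies at 52% of the stretch of the path in which the bonds change. And judged by how far the bond changes have come, the transition state is central.

Do the changes come in separate episodes? The calculation says that along the path the bonds change in one stage. For the bond being made, C8-H2 reaches half of its change at 50% of the stretch of the path in which the bonds change. For the bond being broken, C2-H2 reaches half of its change at 44% of that stretch.

Next, go to the product end of the stretch and look again at the same two distances from H2. What does the molecule look like there? In the calculation, 95% into the stretch of the path in which the bonds change, the electronic energy at B3LYP-D3(BJ)/def2-SVP in the gas phase stands at 30.3 kcal/mol above the minimum at the reactant end of the path; C8-H2 is 1.16 Å long (bond order 0.82), C2-H2 is 2.04 Å long (0.04).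

That leaves the height of the climb. For the path you have just walked, the calculation gives a barrier of 39.8 kcal/mol in electronic energy above the minimum at the reactant end of the path at B3LYP-D3(BJ)/def2-SVP in the gas phase. Beside it, on the same geometries, the calculation gives a barrier of 45.4 kcal/mol in electronic energy above the minimum at the reactant end of the path at ωB97M-V/def2-TZVP//B3LYP-D3(BJ)/def2-SVP in the gas phase.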